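Notes to self on this step, with the reacting atoms labelled: `COCc1ccc(-[c:8]2[n:9][s:7][c:3](=O)[o:5]2)o1>>COCc1ccc([C:8]#[N+:9][S-:7])o1.O=[C:3]=[O:5]`.

The forecaster's first thought on seeing the structures was that the ring should come apart in one event, with a linear dipole and carbon dioxide falling away from each other. As drawn, from left to right, this step is a loss of carbon dioxide from a 1,3,4-oxathiazol-2-one to a nitrile sulfide.

Reading the drawing is easy enough. The reactant holds a five-membered ring with a carbonyl oxygen outside it. The ring atoms run C8, N9, S7, C3, O5 and back to C8. C3 carries the carbonyl oxygen. C8 carries a furan ring, and a methoxymethyl group stands on the far side of that furan. C8-O5 and S7-C3 break. In the products C8-N9 rises to a triple bond, and C3-O5 rises to a double bond inside carbon dioxide.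

How high should the barrier be? The forecaster reasoned that the ring would resist opening because its stabilisation would be lost and its pi system would have to reorganise into a linear dipole. It expected the furan ring on C8 to conjugate with the developing nitrile sulfide and to bring the barrier down somewhat. The forecaster judged the methoxymethyl group too remote to matter.

How should the two bonds share the work? The forecaster expected them to break unevenly. It reasoned that S7-C3 would be long and weak from the start. It reasoned that sulfur would gladly carry the negative charge it would hold in the product. S7-C3 should therefore be much further along at the transition state and should be stretched the more. The forecaster thought C8-O5 the stronger bond, and it reasoned that its cleavage would be coupled to the formation of the triple bond. That bond should lag and should stretch less.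

What should the saddle point look like? The forecaster pictured one bond largely gone and the other only beginning to stretch. It pictured the departing carbon dioxide still bent and the dipole still kinked. From this picture the forecaster concluded that the transition state would be central on the path.

Now the calculation. Its saddle point carries a single imaginary frequency of 430i cm-1. Energies come next, and one convention covers them: unless something else is named, an energy here is a free energy (low modes after Grimme, 1 atm) at M06-2X/def2-TZVP on geometries from B3LYP-D3(BJ)/def2-SVP in the gas phase, and a barrier is counted from the minimum at the reactant end of the path.

How high is the climb from the ring? The calculation gives a barrier of 38.8 kcal/mol in free energy (low modes after Grimme, 1 atm) above the minimum at the reactant end of the path at M06-2X/def2-TZVP//B3LYP-D3(BJ)/def2-SVP in the gas phase. The blind forecast of 32.0 kcal/mol for the barrier in free energy (low modes after Grimme, 1 atm) above the minimum at the reactant end of the path at M06-2X/def2-TZVP//B3LYP-D3(BJ)/def2-SVP in the gas phase came out 6.8 kcal/mol too low. The step as a whole comes to a 9.0 kcal/mol reaction energy in free energy (low modes after Grimme, 1 atm) between the minima at the two ends of the path at M06-2X/def2-TZVP//B3LYP-D3(BJ)/def2-SVP in the gas phase.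

Then the geometry of the saddle point, one ring bond at a time. The carbon-oxygen bond on the furan side starts with C8-O5 measuring 1.37 Å at the reactant end of the path and arrives at C8-O5 measuring 2.03 Å at the transition state. The forecast of 1.82 Å for C8-O5 came out 0.21 Å too short. On the other side of the ring, the optimised reactant has S7-C3 measuring 1.79 Å at the reactant end of the path and the saddle point has S7-C3 measuring 2.18 Å at the transition state. The forecast of 2.35 Å for S7-C3 came out 0.17 Å too long.

Bonding at the saddle point comes next, and its scale needs naming: charges are IAO charges and bond orders are Wiberg bond orders in the IAO basis, at B3LYP-D3(BJ)/def2-SVP. The two bonds on their way out carry a C8-O5 bond order of 0.28 at the transition state and an S7-C3 bond order of 0.53. In the same structure the bonds on their way to the nitrile sulfide and to carbon dioxide stand at a C8-N9 bond order of 2.19 and a C3-O5 bond order of 1.54. The carbon of the departing fragment has a charge of 0.37 e on C3 at the reactant end of the path and a charge of 0.51 e on C3 at the transition state. The ring oxygen next to it has a charge of -0.30 e on O5 at the reactant end of the path and a charge of -0.43 e on O5 at the transition state.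

How far along is each breaking bond? C8-O5 has covered 73% of the way to its product bond order, and S7-C3 has covered 49% of the way to its product bond order. At the transition state, C8-O5 is further along than S7-C3. The blind forecast that S7-C3 would lead and be stretched the more does not hold. Of the stretching of the two breaking bonds in the imaginary mode, C8-O5 makes up 62%. On average the two breaking bonds stand at 61% of their change in bond order at the transition state. The blind forecast that the transition state would be central does not hold: the saddle point is late.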